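In the dipole `[CH2:3]=[N+:5](C)[N-:4]C(C)=O`, an acetyl group sits on N4 and a methyl group on N5, and the methylene end C3 is double-bonded to N5. N4 bears the formal negative charge and N5 the formal positive charge. The partner is a terminal alkene: `[CH2:2]=[CH:9]C` in the methyl member and `[CH2:2]=[CH:9]C=O` in the formyl member. C2 is the unsubstituted end of that alkene, and C9 carries the group that varies. Two bonds form, C3-C2 and N4-C9, while C3-N5 and C2-C9 each drop to a single bond. The products, `CC(=O)[N:4]1[C@H:9](C)[CH2:2][CH2:3][N:5]1C` and `CC(=O)[N:4]1[C@H:9](C=O)[CH2:2][CH2:3][N:5]1C`, are five-membered rings. The one change thus stands directly on an atom that gains a bond, and next to C2.

The forecaster reasoned that the anionic nitrogen would give the dipole a high-lying occupied orbital. It thought that a formyl group conjugated to the double bond would pull down the alkene's lowest unoccupied orbital. C2 should then become the electrophilic end for C3 to attack, though here the forecaster mistook C3 for the dipole's nucleophilic end, which in an azomethine imine is the terminal nitrogen, N4. A methyl group was expected to raise the alkene's orbitals slightly and to leave the double bond nearly unpolarized. The forecaster concluded that the formyl member would have the lower barrier and that the gap would be the one it associated with a conjugated aldehyde against a simple alkyl alkene.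

Unless something else is named, an energy here is an electronic energy at ωB97M-V/def2-TZVP on geometries from B3LYP-D3(BJ)/def2-SVP in the gas phase, and a barrier is counted from the separated molecules. The members are compared by their exo transition states, and the endo ones are left out. The blind forecast that the formyl member would have the lower barrier holds: the barrier in electronic energy above the separated molecules at ωB97M-V/def2-TZVP//B3LYP-D3(BJ)/def2-SVP in the gas phase for the formyl member, 8.9 kcal/mol, is lower than that for the methyl member, 11.2 kcal/mol. In the calculation, the barrier in electronic energy above the separated molecules at ωB97M-V/def2-TZVP//B3LYP-D3(BJ)/def2-SVP in the gas phase of the formyl member lies 2.3 kcal/mol below that of the methyl member. For the size of that gap, the blind forecast of 6.0 kcal/mol for the gap by which the formyl member would lie below the other, both barriers taken in electronic energy above the separated molecules at ωB97M-V/def2-TZVP//B3LYP-D3(BJ)/def2-SVP in the gas phase, came out 3.7 kcal/mol too large. For comparison, the barrier in electronic energy above the separated molecules at B3LYP-D3(BJ)/def2-SVP in the gas phase for the formyl member, 1.4 kcal/mol, is lower than that for the methyl member, 5.7 kcal/mol. The step as a whole ends in the ring, and the reaction energy in electronic energy between the separate, relaxed molecules of the two sides at ωB97M-V/def2-TZVP//B3LYP-D3(BJ)/def2-SVP in the gas phase for the methyl member, -50.9 kcal/mol, is lower than that for the formyl member, -48.7 kcal/mol.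

The transition states come next. Bond orders are Wiberg bond orders in the IAO basis and charges are IAO charges, at B3LYP-D3(BJ)/def2-SVP. The transition state is early in both members. The varied group stands on C9. The bond to ask about next is N4-C9. The share of its change in bond order that N4-C9 has made at the transition state of the methyl member, 25%, is larger than that at the transition state of the formyl member, 19%. At the transition state of the formyl member, N4-C9 is less advanced than C3-C2. The other new bond is C3-C2, at the unsubstituted end of the alkene. The two members are about the same in the share of its change in bond order that C3-C2 has made and the charge on C3, all at the transition state.

Charges on the atoms at both ends of N4-C9 are the next question. The charge on N4 at the transition state of the formyl member, -0.31 e, is more positive than that at the transition state of the methyl member, -0.34 e, while the charge on C9 at the transition state of the methyl member, -0.06 e, is more positive than that at the transition state of the formyl member, -0.17 e. The remaining alkene carbon is C2, the atom that meets C3. The charge on C2 at the transition state of the formyl member, -0.28 e, is more positive than that at the transition state of the methyl member, -0.33 e. Does the charge on C2 at the transition state go along with the barrier in this pair?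

In this pair the lower barrier in electronic energy above the separated molecules at ωB97M-V/def2-TZVP//B3LYP-D3(BJ)/def2-SVP in the gas phase goes with the less negative charge on C2 at the transition state.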